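The question: what does the step `CC(C)[CH:8]=[C:7]=O.O=[C:9]=[CH:3]Br>>CC(C)[C@H:8]1[C:7](=O)[C@H:3](Br)[C:9]1=O` do to its bonds, and how high is its barrier?

One reactant, `CC(C)[CH:8]=[C:7]=O`, has an isopropyl group on C8, and C8 is doubly bonded to C7, which is doubly bonded to its oxygen. The other reactant, `O=[C:9]=[CH:3]Br`, has a bromine atom on C3, and C3 is doubly bonded to C9, which is doubly bonded to its oxygen. Each reactant is thus a chain of carbon, carbon and oxygen joined by two double bonds, with one hydrogen and one substituent on the end carbon; apart from that substituent the two are alike. C7 and C9 carry no substituent at all beyond the oxygen and their one carbon neighbour.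

The product, `CC(C)[C@H:8]1[C:7](=O)[C@H:3](Br)[C:9]1=O`, is a four-membered ring of carbon atoms. Going round it, the atoms run C8, C7, C3, C9 and back to C8. C7 and C9 are ketone carbons and keep their oxygens, each lying between C8 and C3. C8 still bears the isopropyl group and C3 the bromine, and each of these two carries one hydrogen and is drawn as a stereocentre.

Every atom of the two reactants is in the product, so nothing leaves. Two new bonds join the reactants: C8-C9 forms and C7-C3 forms. Each carbon that bears a substituent is therefore bonded to the ketone carbon of the other reactant. C8-C7 drops to a single bond, and C3-C9 drops to a single bond. Both carbon-oxygen double bonds stay as drawn. All four changes belong to the same step, so there is one barrier to ask about. How high is it?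

Each number in a solvent rests on single points at the gas-phase geometries, in electronic energy at B3LYP-D3(BJ)/def2-SVP, and is set against the gas phase; the barrier is counted from the complex of the two partners; up to 0.5 kcal/mol counts as about the same. For this step the calculation finds a barrier of 12.3 kcal/mol in the gas phase. For acetonitrile, the conductor-like model lowers the barrier by 9.5 kcal/mol; SMD lowers it by 10.0 kcal/mol. For toluene, the conductor-like model lowers the barrier by 5.0 kcal/mol; SMD lowers it by 4.5 kcal/mol. Of the two solvents in the conductor-like model, acetonitrile gives the lower barrier, by 4.5 kcal/mol. Charges are IAO charges. The labelled atoms are C8 with the isopropyl group, C3 with the bromine, and the ketone carbons C7 and C9; at them C8-C9 and C7-C3 form, and C8-C7 and C3-C9 drop to single bonds. Signs aside, the labelled atoms bear 0.17 e less charge at the transition state than at the reactant end of the path. Take 100 steps computed alike whose labelled atoms bear over 0.10 e less charge, signs aside, at the transition state: acetonitrile in the conductor-like model lowers the barrier in 31 of them, leaves it about the same in 36 and raises it in 33; this step is among the 31 with the lower barrier; in SMD acetonitrile lowers this step's barrier.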